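In the reaction `C[C:7](=O)[C@:8]1(C)[CH:5]=[CH:4][C:2](C=O)=[CH:3]1>>C[C:7](=O)[C@H:5]1[C:8](C)=[CH:3][C:2](C=O)=[CH:4]1`, C7-C5 is the new bond to be made and C7-C8 the bond to be broken. The step drawn here, read from left to right, is a [1,5]-sigmatropic shift of an acyl group around a cyclopentadiene ring. The reactant has a five-membered carbon ring, made up of C8, C5, C4, C2 and C3 in that order around the ring. C8 is the ring's saturated atom and a stereocentre as drawn: besides its two ring neighbours, C5 and C3, it bears a methyl group and an acetyl group. C7 is the carbonyl carbon of that acetyl group, with its own methyl group and its oxygen. The ring's two double bonds are C5-C4 and C2-C3. C5, C4 and C3 each bear one hydrogen, and C2 bears a formyl group. C2 is bonded to neither C5 nor C8: C4 stands between it and C5, C3 between it and C8. C5 and C8 are direct neighbours, and the acetyl group passes from the one to the other as a unit through its carbon C7. C7-C8 breaks and C7-C5 forms. Within the ring, C5-C4 drops to a single bond, C4-C2 rises to a double bond, C2-C3 drops to a single bond and C8-C3 rises to a double bond. The formyl group remains on C2 and the methyl group remains on C8. What is new in the product, an isomer of the reactant, is a saturated ring atom at C5, a stereocentre as drawn that bears the acetyl group and one hydrogen, with C8 now a doubly bonded ring carbon. Both barriers are electronic energies in the gas phase, counted from the reactant at its lowest located minimum, on geometries from B3LYP-D3(BJ)/def2-SVP. This step's barrier is 18.6 kcal/mol at B3LYP/def2-SVP and 18.7 kcal/mol at B3LYP-D3(BJ)/def2-SVP: it moves by +0.1 kcal/mol. The 136 steps of its class computed alike show +0.4 kcal/mol in the median for that change, eight of ten between -0.3 kcal/mol and +1.2 kcal/mol: this step lies inside that span. Between B3LYP/def2-SVP and B3LYP-D3(BJ)/def2-SVP the class's median move is small, +0.4 kcal/mol: on a next step of this class computed alike it is the allowance that counts: 0.8 kcal/mol around the barrier at B3LYP/def2-SVP with the median added, as in eight of ten or more of these steps. On this step itself 18.6 kcal/mol with the median added gives 19.0 kcal/mol, 0.3 kcal/mol from the 18.7 kcal/mol at B3LYP-D3(BJ)/def2-SVP: within that allowance; taken as it is, the barrier at B3LYP/def2-SVP misses that at B3LYP-D3(BJ)/def2-SVP by 0.1 kcal/mol; this step is one of the 136 steps counted.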